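For the step `CC(=O)[CH:1]=[N+:7]=[N-:2].CCC(=O)/[CH:5]=[CH:8]/C>>CCC(=O)[C@@H:5]1[C@@H:1](C(C)=O)[N:7]=[N:2][C@H:8]1C`, how high is the barrier, how long are the two forming bonds at the transition state, and where along the path does that transition state sit?

The forecaster could see none of the calculation's numbers, but it could see the structures, the bonds that change, the level, the medium and the question. The step drawn here, read from left to right, is a 1,3-dipolar cycloaddition of a diazo compound to an alkene. Partner A is `CC(=O)[CH:1]=[N+:7]=[N-:2]`, which bears C1, N2 and N7, and partner B is `C/[CH:8]=[CH:5]/C(=O)CC`, which bears C5 and C8. In the drawing, C1 carries an acetyl group, C5 carries a propanoyl group and C8 carries a methyl group. C1-C5 and N2-C8 form. C5-C8 drops to a single bond, and C1-N7 drops to a single bond. The product holds a ring of five atoms: C1, N7, N2, C8 and C5.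

From these structures the forecaster reasoned that the acetyl group on C1 would lower the nucleophilicity of that carbon. It judged that C8 would be the electrophilic beta carbon of partner B and C5 the alpha carbon. The forecaster reasoned that the best match would pair C1 with C8, and it concluded that the drawn pairing of C1 with C5 and N2 with C8 would be electronically mismatched. The forecaster expected the acceptor on the diazo compound, the methyl group at the attacked carbon and that mismatch to push the barrier up. For the geometry, the forecaster expected N2-C8 to be the shorter partial bond because in this pairing it mistook N2 for the more nucleophilic terminus, which in a diazo compound is the carbon, and judged C8 to be the more electrophilic carbon. It reasoned that C1-C5 should stay somewhat longer. The forecaster assumed that both bonds would be only partly formed at the transition state, with a modest asynchronicity. It reasoned that the loss of the enone conjugation should keep the reaction exothermic but not strongly so, and it concluded that the transition state should be central.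

The calculation now takes over. The level is B3LYP-D3(BJ)/def2-TZVP//B3LYP-D3(BJ)/def2-SVP in the gas phase, the energies are given in enthalpy and a barrier is counted from the separated molecules, unless something else is named. Along the path the bonds change in one stage.

The height of the saddle point is the opening question. The barrier in enthalpy above the separated molecules in the gas phase, always with the saddle point and the minima on both sides as optimised at B3LYP-D3(BJ)/def2-SVP, comes to 14.1 kcal/mol at B3LYP-D3(BJ)/def2-SVP, 17.6 kcal/mol at M06-2X/6-311+G(d,p), 13.2 kcal/mol at PBE0-D3(BJ)/def2-SVP, 18.7 kcal/mol at ωB97X-D/6-311+G(d,p) and 18.0 kcal/mol at B3LYP-D3(BJ)/def2-TZVP. The blind forecast of 24.0 kcal/mol for the barrier in enthalpy above the separated molecules at B3LYP-D3(BJ)/def2-TZVP//B3LYP-D3(BJ)/def2-SVP in the gas phase was 6.0 kcal/mol too high.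

Next come the forming bonds. The optimised saddle point has C1-C5 measuring 2.22 Å at the transition state. The forecast of 2.40 Å for C1-C5 was 0.18 Å too long. For the bond from nitrogen to carbon, the same geometry gives N2-C8 measuring 2.05 Å. The forecast of 2.25 Å for N2-C8 was 0.20 Å too long. The finished ring has C1-C5 measuring 1.53 Å at the product end of the path and N2-C8 measuring 1.49 Å.

How far along the path does this geometry lie? The charges are IAO charges and the bond orders are of Wiberg's kind, in the IAO basis, at B3LYP-D3(BJ)/def2-SVP. The bond order of C1-C5 at the transition state, 0.35, is smaller than that of N2-C8, 0.43. Within the reacting atoms, the saddle point also shows a C1-N7 bond order of 1.25 at the transition state, a C5-C8 bond order of 1.41 and an N7-N2 bond order of 2.22. C1-C5 has covered 35% of the way to its product bond order, and N2-C8 has covered 44% of the way to its product bond order. The two forming bonds have made 40% of their change in bond order on average. The blind forecast that the transition state would be central does not hold: the transition state is early.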